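In `Clc1ccc(/[CH:2]=[S+:5]/[O-:7])cc1.Br[C:8]#[CH:9]>>Clc1ccc([C@@H:2]2[S:5][O:7][CH:9]=[C:8]2Br)cc1`, what has to be made between C2 and C8 and between O7 and C9, and what has to give way at C2-S5 and C8-C9? As drawn, from left to right, this step is a 1,3-dipolar cycloaddition of a sulfine (a thiocarbonyl oxide) to an alkyne.

Take the two molecules as you find them on the left. What is the sulfine? It is `Clc1ccc(/[CH:2]=[S+:5]/[O-:7])cc1`: C2 carries one hydrogen and a benzene ring with chlorine para to that carbon, C2 has a double bond to S5, and S5 has a single bond to O7. Where are the formal charges? S5 bears the plus, O7 the minus. And the partner? The alkyne is `Br[C:8]#[CH:9]`: C8 and C9 are joined by a triple bond, C8 bears bromine and C9 bears hydrogen.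

You now have two different ends on the alkyne and two different ends on the unit C2, S5, O7. Which end goes to which? The drawing tells you: C2, the carbon end of the sulfine, meets the bromine-bearing C8, and O7, the oxygen end, meets the hydrogen-bearing C9. Two bonds form, C2-C8 and O7-C9. C2-S5 drops to a single bond. C8-C9, a triple bond on the left, is a double bond on the right. O7-S5 is drawn as a single bond on both sides. At the saddle point the reacting atoms C2, S5, O7, C9 and C8 form a ring of five atoms.

What is new in the product, `Clc1ccc([C@@H:2]2[S:5][O:7][CH:9]=[C:8]2Br)cc1`? A five-membered ring closed by the two new bonds, with no formal charges left, and C2 now a drawn stereocentre bearing hydrogen, the chlorinated benzene ring, S5 and C8.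

The geometries come from B3LYP-D3(BJ)/def2-SVP; the barriers, electronic energies in the gas phase, count from the separated molecules. The barrier of this step: 8.8 kcal/mol at B3LYP-D3(BJ)/def2-SVP; 18.6 kcal/mol at ωB97M-V/def2-TZVP; the move, +9.8 kcal/mol. The 511 steps of its class computed alike show +10.6 kcal/mol in the median for that change, eight of ten between +9.5 kcal/mol and +11.7 kcal/mol: this step lies inside that span. For a next step of this class computed alike: add the class's median to the barrier at B3LYP-D3(BJ)/def2-SVP and allow for 1.1 kcal/mol: so near the sum came to the barrier at ωB97M-V/def2-TZVP in eight of ten or more of these steps. Held against this step: the sum, 19.4 kcal/mol, lies 0.8 kcal/mol from the barrier at ωB97M-V/def2-TZVP, 18.6 kcal/mol: inside the allowance.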